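The ring of reacting atoms at the saddle point of `C[N-:5][N+:1]#[C:4]C(F)(F)F.O=[N+]([O-])[CH:3]=[CH2:6]>>C[N:5]1[N:1]=[C:4](C(F)(F)F)[CH2:6][C@@H:3]1[N+](=O)[O-]` has five members: N5, N1, C4, C6 and C3.

Which atoms does each partner bring? `C[N-:5][N+:1]#[C:4]C(F)(F)F` brings three of them as a chain: N5, which carries the methyl group and a formal negative charge; N1, in the middle of the chain, with a formal positive charge; and C4, which carries the trifluoromethyl group and is joined to N1 by a triple bond. `O=[N+]([O-])[CH:3]=[CH2:6]` brings the other two: C3, which carries the nitro group, and C6, a methylene end, joined to C3 by a double bond.

Which ends meet? The chain ends in N5 and C4. In the drawn product, `C[N:5]1[N:1]=[C:4](C(F)(F)F)[CH2:6][C@@H:3]1[N+](=O)[O-]`, C4 is bonded to C6 and N5 is bonded to C3. The nitro group stands on the carbon bonded to N5, and the methylene group stands between C4 and C3.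

What happens to each bond? C4-C6 forms and N5-C3 forms. C4-N1 drops to a double bond, and C6-C3 drops to a single bond. N5-N1 is drawn single on both sides. Each new bond joins an end of the chain to a carbon of the double bond, so the two partners are tied at two points and a ring closes.

What does the product look like? It is a five-membered ring with N5 and N1 adjacent and a double bond between N1 and C4. The formal charges on N5 and N1 are gone, and the nitro group keeps its own pair. C3 is a stereocentre, drawn with one configuration.

No structure was relaxed in a solvent: each number there rests on single points at the gas-phase geometries and is set against the gas phase; energies are electronic, at B3LYP-D3(BJ)/def2-SVP, the barrier counted from the complex of the two partners; 0.5 kcal/mol or less counts as about the same. The calculation finds a barrier of 3.1 kcal/mol in the gas phase for this step.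

With the conductor-like model, acetonitrile lowers the barrier by 0.8 kcal/mol; toluene lowers it by 0.4 kcal/mol: the second counts as about the same as in the gas phase. With SMD, acetonitrile lowers the barrier by 0.6 kcal/mol; toluene lowers it by 0.1 kcal/mol: the second counts as about the same as in the gas phase. Which of the two continuum models is used, the conductor-like one or SMD, moves the barrier by no more than 0.5 kcal/mol for either solvent.

The charges are IAO charges. The labelled atoms are N5 and N1 of the chain, C4 with its trifluoromethyl group, C3 with its nitro group and the methylene carbon C6; at them C4-C6 and N5-C3 form, C4-N1 drops to a double bond and C6-C3 drops to a single bond. The labelled atoms bear 0.13 e less charge, whatever its sign, at the transition state than at the reactant end of the path. Take 100 steps computed alike whose labelled atoms bear over 0.10 e less charge, signs aside, at the transition state: acetonitrile in the conductor-like model lowers the barrier in 31 of them, leaves it about the same in 36 and raises it in 33; this step is among the 31 with the lower barrier; in SMD acetonitrile lowers this step's barrier.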